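Azide plus alkene, two ways round. The azide is `COC(=O)[N:7]=[N+:3]=[N-:1]`: the ester group sits on N7, N3 is the middle nitrogen and N1 is the bare terminal one. The alkene is `CC(C)/[CH:9]=[CH:8]\C`, drawn cis: C8 carries a methyl group and C9 carries an isopropyl group, and each of these two carbons also has one hydrogen.

The two ends of the azide can meet the two ends of the alkene in two ways, with the same atoms involved either way. Path 1 is `COC(=O)[N:7]=[N+:3]=[N-:1].CC(C)/[CH:9]=[CH:8]\C>>COC(=O)[N:7]1[N:3]=[N:1][C@@H:9](C(C)C)[C@H:8]1C`: N7-C8 forms and N1-C9 forms. Path 2 is `COC(=O)[N:7]=[N+:3]=[N-:1].CC(C)/[CH:9]=[CH:8]\C>>COC(=O)[N:7]1[N:3]=[N:1][C@@H:8](C)[C@H:9]1C(C)C`: N7-C9 forms and N1-C8 forms. On both paths C8-C9 drops to a single bond, N7-N3 drops to a single bond, and a ring of five atoms closes, made of N7, N3, N1, C8 and C9. In the drawn products N3 and N1 are joined by a double bond. On path 1 the ester-bearing N7 ends up next to the methyl-bearing ring carbon. On path 2 it ends up next to the isopropyl-bearing one.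

The forecaster thought that the electronic difference between the two alkene carbons would be small. The forecaster reasoned that the isopropyl group would press against an approaching azide much harder than the methyl group. It reasoned that pairing N7 with C8 and N1 with C9 would avoid the worst contact between the ester group and the isopropyl group. The forecaster argued that path 2 would force N7 onto the isopropyl carbon and would have to pay for that. The forecaster expected that path 1 would have the lower barrier.

The level is ωB97M-V/def2-TZVP//B3LYP-D3(BJ)/def2-SVP in the gas phase, the energies are given in electronic energy and a barrier is counted from the separated molecules, unless something else is named. The blind forecast that path 1 would have the lower barrier does not hold: the barrier in electronic energy above the separated molecules at ωB97M-V/def2-TZVP//B3LYP-D3(BJ)/def2-SVP in the gas phase on path 2, 21.0 kcal/mol, and that on path 1, 20.9 kcal/mol, are about the same. Read as a gap between the two saddle points, the barrier in electronic energy above the separated molecules at ωB97M-V/def2-TZVP//B3LYP-D3(BJ)/def2-SVP in the gas phase of path 1 and that of path 2 lie 0.1 kcal/mol apart, which counts as about the same, and path 1 and path 2 lie too close to name a winner.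

Next, the saddle points themselves. Both transition states have the reacting atoms in a ring of five atoms. Bond orders are Wiberg bond orders in the IAO basis and charges are IAO charges, at B3LYP-D3(BJ)/def2-SVP. The transition state is early in both paths.

How far have the new bonds come on each path? N7-C8 has made 29% of its change in bond order at the transition state of path 1, and N1-C9 has made 36% of its change in bond order. On the other pairing, N7-C9 has made 28% of its change in bond order at the transition state of path 2, and N1-C8 has made 38% of its change in bond order.

Now the two azide ends. The two paths are about the same in the charge on N7 and the charge on N1, all at the transition state.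

The alkene carbons come next, path by path. Mind the labels here: the carbon that takes N7 is C8 on path 1 and C9 on path 2. Path 1 shows -0.06 e on C8 at the transition state of path 1 and -0.14 e on C9. Path 2 shows -0.06 e on C9 at the transition state of path 2 and -0.13 e on C8.

Past the saddle points lie the two ring compounds, `COC(=O)N1N=N[C@@H](C(C)C)[C@H]1C` on path 1 and `COC(=O)N1N=N[C@@H](C)[C@H]1C(C)C` on path 2. The reaction energy in electronic energy between the separate, relaxed molecules of the two sides at ωB97M-V/def2-TZVP//B3LYP-D3(BJ)/def2-SVP in the gas phase on path 2, -32.0 kcal/mol, is higher than that on path 1, -33.8 kcal/mol.

Second pair of barriers to keep beside the first: the barrier in electronic energy above the separated molecules at B3LYP-D3(BJ)/def2-SVP in the gas phase on path 2, 13.1 kcal/mol, and that on path 1, 13.3 kcal/mol, are about the same.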